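`COC(=O)[C:5]#[N+:2][O-:1].FC(F)(F)[N:6]=[CH2:9]`

Five atoms make up the ring in which the bonds change at the transition state: C5, N2, O1, C9 and N6. The reaction as drawn runs `COC(=O)[C:5]#[N+:2][O-:1].FC(F)(F)[N:6]=[CH2:9]>>COC(=O)[C:5]1=[N:2][O:1][CH2:9][N:6]1C(F)(F)F`. As drawn, from left to right, this step is a 1,3-dipolar cycloaddition of a nitrile oxide to an imine.

The carbon C5 bears the ester group, and the nitrogen N6 bears the trifluoromethyl group. C5-N6 and O1-C9 are the new bonds, C5-N2 drops from a triple to a double bond, and N6-C9 drops to a single bond. All of this passes through one saddle point. Which kind of energy describes the climb to it, and from which zero is that climb counted?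

How high does the saddle point stand? Unless something else is named, barriers are counted from the separated molecules and given in electronic energy, in the gas phase, at ωB97M-V/def2-TZVP//B3LYP-D3(BJ)/def2-SVP. On that footing the calculation has a barrier that comes to 10.9 kcal/mol above the separated molecules, in electronic energy at ωB97M-V/def2-TZVP//B3LYP-D3(BJ)/def2-SVP in the gas phase.

What does each further kind of energy make of that climb? Zero-point energy comes next, with a barrier that comes to 11.5 kcal/mol above the separated molecules, in electronic energy with zero-point energy at ωB97M-V/def2-TZVP//B3LYP-D3(BJ)/def2-SVP in the gas phase. Enthalpy brings a barrier that comes to 11.0 kcal/mol above the separated molecules, in enthalpy at ωB97M-V/def2-TZVP//B3LYP-D3(BJ)/def2-SVP in the gas phase. Free energy brings a barrier that comes to 23.8 kcal/mol above the separated molecules, in free energy (harmonic, 1 atm) at ωB97M-V/def2-TZVP//B3LYP-D3(BJ)/def2-SVP in the gas phase.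

Where does the treatment of the low modes place it? Here the computed value is a barrier that comes to 24.9 kcal/mol above the separated molecules, in free energy (low modes after Grimme, 1 atm) at ωB97M-V/def2-TZVP//B3LYP-D3(BJ)/def2-SVP in the gas phase.

And the standard state? The standard state of a free energy for dissolved species is the reference concentration at which each species is counted, in place of a reference pressure of a gas. With that change the harmonic count has a barrier that comes to 21.9 kcal/mol above the separated molecules, in free energy (harmonic, 1 M) at ωB97M-V/def2-TZVP//B3LYP-D3(BJ)/def2-SVP in the gas phase. The Grimme count has a barrier that comes to 23.0 kcal/mol above the separated molecules, in free energy (low modes after Grimme, 1 M) at ωB97M-V/def2-TZVP//B3LYP-D3(BJ)/def2-SVP in the gas phase.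

Is the pair of separated molecules the one possible zero? The two partners also form a complex. Counted from the complex of the two partners the barrier in electronic energy at B3LYP-D3(BJ)/def2-SVP in the gas phase is 6.7 kcal/mol higher than counted from the separated molecules. The depth of the complex is no sharp number here: in a double-zeta basis close partners borrow each other's basis functions, and that lowers both the complex and the transition state by a few kcal/mol against the separated molecules. This complex is the minimum at the reactant end of the path. The climb comes out as a barrier that comes to 16.0 kcal/mol above the complex of the two partners, in electronic energy at ωB97M-V/def2-TZVP//B3LYP-D3(BJ)/def2-SVP in the gas phase. The free-energy count from the complex has a barrier that comes to 17.7 kcal/mol above the complex of the two partners, in free energy (low modes after Grimme, 1 M) at ωB97M-V/def2-TZVP//B3LYP-D3(BJ)/def2-SVP in the gas phase.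

Where does the step lead? The path ends with a reaction energy of -37.6 kcal/mol between the minima at the two ends of the path, in electronic energy at ωB97M-V/def2-TZVP//B3LYP-D3(BJ)/def2-SVP in the gas phase. The geometry method gives a reaction energy of -30.3 kcal/mol between the minima at the two ends of the path, in electronic energy at B3LYP-D3(BJ)/def2-SVP in the gas phase.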